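`FC(F)(F)c1cn[nH:4][c:3](=[O:5])c1.[OH2:1]`

What happens, bond by bond, when one water molecule relays a proton from N4 to O5 of this ring?

Start at the reactant end of the path, with the structures as drawn: `FC(F)(F)c1cn[nH:4][c:3](=[O:5])c1.[OH2:1]>>FC(F)(F)c1cn[n:4][c:3]([OH:5])c1.[OH2:1]`. The left side holds two partners, `[O:5]=[c:3]1cc(C(F)(F)F)cn[nH:4]1` and `[OH2:1]`. The ring of the first has six atoms and bears a trifluoromethyl group. N4 carries H4, and its neighbour C3 carries O5 by a double bond. N4 and O5 are both bonded to C3. The water oxygen is O1, and it carries H1.

Now read the right side. In `[OH:5][c:3]1cc(C(F)(F)F)cn[n:4]1`, O5 carries the former H1 and N4 carries no hydrogen, and C3-O5 drops to a single bond. The water of the right side, `[OH2:1]`, holds the former H4 on O1. The hydrogen that leaves N4 and the hydrogen that arrives at O5 are therefore two different atoms. Two bonds form, H4-O1 and O5-H1, and two break, H4-N4 and O1-H1. No bond of the trifluoromethyl group stands among them. As drawn, from left to right, this step is a tautomerisation by a 1,3-proton shift over one relay molecule.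

Two conventions come next. Energies are given in electronic energy at B3LYP-D3(BJ)/ma-def2-SVP (with p functions on hydrogen) in a conductor-like polarizable continuum model of water, unless something else is named, and a barrier is counted from the complex of the two partners; the geometries were optimised in that medium too. Bond orders are Wiberg bond orders in the IAO basis and charges are IAO charges.

Take H4 and H1, the two atoms that move. In the calculation, once 4% of the stretch of the path in which the bonds change lies behind, the electronic energy at B3LYP-D3(BJ)/ma-def2-SVP (with p functions on hydrogen) in a conductor-like polarizable continuum model of water has come to 1.6 kcal/mol above the complex of the two partners; H4-O1 measures 1.75 Å (bond order 0.10), O5-H1 measures 1.71 Å (0.12), H4-N4 measures 1.04 Å (0.77), O1-H1 measures 0.99 Å (0.75).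

Where along the changes of H4-N4 and O1-H1 does the transition state lie? The transition state comes at 54% of the stretch of the path in which the bonds change.

What height does the energy reach as H4 and H1 pass through that transition state? The calculation gives a barrier in electronic energy above the complex of the two partners at B3LYP-D3(BJ)/ma-def2-SVP (with p functions on hydrogen) in a conductor-like polarizable continuum model of water that comes to 17.5 kcal/mol. Beside it stands a barrier in electronic energy above the complex of the two partners at ωB97M-V/def2-TZVP//B3LYP-D3(BJ)/ma-def2-SVP (with p functions on hydrogen) in a conductor-like polarizable continuum model of water that comes to 18.7 kcal/mol.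

How far have the four bonds around H4 and H1 changed at the transition state? The four forming and breaking bonds have made 52% of their change in bond order at the transition state, on average: by that measure (under 40% early, over 60% late) it is central; where it lies on the way, in per cent of the stretch, is another measure.

Do H4-O1 and H4-N4 change together or one after the other, and what of O5-H1 and O1-H1? Along the path H4-O1 and H4-N4 change together, and along the path O5-H1 and O1-H1 change together. On the side of H4, H4-O1 has made half of its change by 49% of the stretch of the path in which the bonds change, and H4-N4 has made half of its change by 49% of that stretch. On the side of H1, O5-H1 has made half of its change by 58% of that stretch, and O1-H1 has made half of its change by 58% of that stretch. The path has a single stage.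

Now look at H4-N4 and O1-H1, the two bonds that break. Then, on the computed path, once 76% of the stretch of the path in which the bonds change lies behind, the electronic energy at B3LYP-D3(BJ)/ma-def2-SVP (with p functions on hydrogen) in a conductor-like polarizable continuum model of water has come to 11.2 kcal/mol above the complex of the two partners; H4-O1 measures 1.01 Å (bond order 0.68), O5-H1 measures 1.03 Å (0.64), H4-N4 measures 1.63 Å (0.19), O1-H1 measures 1.48 Å (0.22). The path goes on beyond the point at 76% of that stretch: the energy there is still 3.3 kcal/mol above the minimum at the product end of the path. Computed for this step is a reaction energy of 7.9 kcal/mol in electronic energy between the minima at the two ends of the path at B3LYP-D3(BJ)/ma-def2-SVP (with p functions on hydrogen) in a conductor-like polarizable continuum model of water.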